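`[C@H]1(O)[C@H](n2cc(c3c2[n:5]cnc3N)Cl)C([C@](CO)([C@H]1O)C)=C.N(C)C([CH2:9][Cl:1])=O`

The forecaster's first thought on seeing the structures went to two atoms, N5 and C9.

Which bonds change? The step is drawn thus: `[C@H]1(O)[C@H](n2cc(c3c2[n:5]cnc3N)Cl)C([C@](CO)([C@H]1O)C)=C.N(C)C([CH2:9][Cl:1])=O>>O=C([CH2:9][n+:5]1c2n([C@H]3[C@H](O)[C@H](O)[C@@](CO)(C3=C)C)cc(Cl)c2c(nc1)N)NC.[Cl-:1]`

What happens here is an SN2 attack on an alkyl halide by a pyridine-type nitrogen.

In the substrate, N5 is a ring nitrogen of the six-membered ring. In the chloroacetamide, C9 is the methylene carbon that carries Cl1 and stands next to the carbonyl carbon. One bond forms, N5-C9, and one breaks, C9-Cl1. Two neutral reactants give a cation and a chloride anion, and N5 bears the positive formal charge in the product.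

What would govern the height of the barrier? The forecaster pictured N5 attacking C9 from the back, with chloride departing on the opposite side. The forecaster reasoned that the separation of charge between cation and anion would be costly. The forecaster inferred from that cost a transition state with the carbon-chlorine bond well stretched and the new nitrogen-carbon bond fairly short.

What might modify that cost? The forecaster expected the neighbouring amide carbonyl to lower the barrier because its low-lying orbitals would mix with the reacting centre. The forecaster thought the amino group on the ring would push electron density into the pyrimidine and make N5 a somewhat better nucleophile. Against this, the forecaster judged that the carbocyclic sugar substituent near N5 would hamper the approach somewhat.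

What of the departing chloride? The forecaster expected the amide hydrogen and perhaps the sugar hydroxyl groups to help it. It reasoned that attraction between the partners before reaction would cancel part of that help. The forecaster concluded that a single barrier figure should balance all these effects.

How high, then, is the barrier?

Geometries and energies were produced by a neural network potential named OrbMol v2. Energies are gas-phase electronic energy, counted from the two partners' complex, unless noted. The calculation shows a barrier of 42.0 kcal/mol. The blind guess of 27.0 kcal/mol for the barrier lies 15.0 kcal/mol under the calculated value. The path began from one initial conformer.

How far have the two bonds changed at the saddle point? GFN2-xTB provided both the charges and the Wiberg bond orders. The optimised structure carries an N5-C9 bond order of 0.43 in the transition structure and a C9-Cl1 bond order of 0.42.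

What are the lengths of the bond that forms? The computed structures show N5-C9 measuring 1.47 Å at the product end and N5-C9 at 1.93 Å in the transition structure. The guess of 1.98 Å for N5-C9 is 0.05 Å longer than the calculated value.

And the bond that breaks? Here the calculation yields C9-Cl1 at 1.79 Å at the start of the path and C9-Cl1 at 2.41 Å at the transition state. The guess of 2.35 Å for C9-Cl1 is 0.06 Å shorter than the calculated value. The potential stands in for ωB97M-V in def2-TZVPD.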